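`[CH2:6]1[N:4]([C:5](=[O:3])[c:1]2ccc(C#Cc3ccc(OC)cc3)c[cH:7]2)[CH2:2]C[C@@H]1CO`

I start with the neighbours of the moving bond. C5 carries O3 and the aryl ring through C1. N4 carries C2 and C6, both in a five-membered ring. The hydroxymethyl arm hangs on the ring carbon next to C6. Here is the whole molecule: `[CH2:6]1[N:4]([C:5](=[O:3])[c:1]2ccc(C#Cc3ccc(OC)cc3)c[cH:7]2)[CH2:2]C[C@@H]1CO`

The moving part is C5-N4. The motion is a turn around the carbon-nitrogen bond in a tertiary amide. I keep my eye on O3 and the two ring carbons. The side of O3 is held by C2 in the starting form and by C6 in the final form. The origin of both energies and geometries is OrbMol v2, a neural network potential.

The forecaster treated C5-N4 as a partial double bond, fed by the nitrogen lone pair donating into the carbonyl, and took the barrier as mainly the loss of that donation at full twist. The five-membered ring kept N4 nearly flat and a good donor, which pushed the barrier a little above that of open dialkyl amides. The aryl group at C5 pushed the other way, since it competed for the carbonyl and was already twisted by clash with the ring methylene on its side. The para alkynyl group counted for little, and the polar planar form had nothing around it to stabilise it. At the transition state the forecaster saw nitrogen pyramidalising and C5-N4 stretching, with the hydroxymethyl arm perhaps donating weakly toward nitrogen and trimming the estimate a little. The two end states differed only in which ring methylene faced O3, and the substituted ring carbon sat far from the axis, which left a tiny intrinsic difference. In the end state the hydroxyl lay on the oxygen side and could reach O3 in a loose hydrogen bond, and the forecaster judged the end slightly lower.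

Now the calculation. The potential mimics ωB97M-V/def2-TZVPD. I take the geometry first. At the top of the barrier C5-N4 comes to 1.43 Å; it is 1.36 Å in the starting form and 1.36 Å in the final form. The guess for the axis at the transition state, 1.45 Å, turned out 0.02 Å too long. The angle sum at N4 is 357° in the starting form, about 335° at the top of the barrier and 356° in the final form. In the starting form the torsion angle O3-C5-N4-C2 is about 0°, at the top of the barrier 62°, in the final form about 160°. The torsion O3-C5-N4-C6 goes from about -160° in the starting form to -62° at the top of the barrier and to about 5° in the final form. At the top of the barrier C2 and C6 straddle the carbonyl plane and lean toward O3. C5-O3 passes from 1.22 Å in the starting form to 1.21 Å at the top of the barrier and to 1.22 Å in the final form. C5-C1 passes from 1.50 Å in the starting form to 1.49 Å at the top of the barrier and to 1.50 Å in the final form. The group joined through C1-C5 turns as well. The tilt about C1-C5, counted from flat, reads about 0° at the top of the barrier, against about 45° in the starting form and about 50° in the final form.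

Now I turn to the energies. Gas-phase electronic energy is meant, measured from the first minimum. I read a barrier of 14.5 kcal/mol off the profile. The barrier belongs to one initial conformer. The forecast of 14.5 kcal/mol for the barrier met the computed value. I also note a return barrier of 12.8 kcal/mol. The second minimum sits 1.7 kcal/mol above the first. On end minus start the forecaster gave -0.5 kcal/mol, which is 2.2 kcal/mol too low. Just one of the two ways over the top was calculated.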